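The question is what the barrier of the step `COC(=O)[C:8]#[N+:5][O-:4].CCN(C)[C:6]#[N:1]>>CCN(C)[c:6]1[o:4][n:5][c:8](C(=O)OC)[n:1]1` is, and how many values that one word covers.

Two bonds have to be made: C8-N1 forms between the carbon of the nitrile oxide and the nitrogen of the cyano group, and O4-C6 forms between the oxygen of the nitrile oxide and the carbon of the cyano group. No bond breaks as drawn. C8-N5 and N1-C6 are drawn triple in the reactants and stand as ring bonds in the product. The product holds a five-membered ring of O4, N5, C8, N1 and C6. The ester group stays on C8, and the amino group with its ethyl and methyl stays on C6. As drawn, from left to right, this step is a 1,3-dipolar cycloaddition of a nitrile oxide to a cyano group.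

How high is the saddle point above the separated molecules? Does the answer stay put when the kind of energy changes, or the level, or the medium?

Unless the sentence names something else, read every energy as electronic energy at ωB97M-V/def2-TZVP on geometries from B3LYP-D3(BJ)/def2-SVP in the gas phase and every barrier as measured from the separated molecules. On that footing the step has a 12.3 kcal/mol barrier at ωB97M-V/def2-TZVP//B3LYP-D3(BJ)/def2-SVP in the gas phase, in electronic energy, above the separated molecules.

The kinds of energy come next, starting from this bare electronic value. With zero-point energy included, the step has a 12.7 kcal/mol barrier at ωB97M-V/def2-TZVP//B3LYP-D3(BJ)/def2-SVP in the gas phase, in electronic energy with zero-point energy, above the separated molecules.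

The enthalpy of activation is the difference in enthalpy between the transition state and the separated reactants. The calculation arrives at a 12.5 kcal/mol barrier at ωB97M-V/def2-TZVP//B3LYP-D3(BJ)/def2-SVP in the gas phase, in enthalpy, above the separated molecules.

Free energy is the next kind, and the step now stands at a 24.4 kcal/mol barrier at ωB97M-V/def2-TZVP//B3LYP-D3(BJ)/def2-SVP in the gas phase, in free energy (harmonic, 1 atm), above the separated molecules. The treatment of the low modes brings a 25.8 kcal/mol barrier at ωB97M-V/def2-TZVP//B3LYP-D3(BJ)/def2-SVP in the gas phase, in free energy (low modes after Grimme, 1 atm), above the separated molecules. The standard state is the remaining choice, and with the low modes treated as before the saddle point has a 23.9 kcal/mol barrier at ωB97M-V/def2-TZVP//B3LYP-D3(BJ)/def2-SVP in the gas phase, in free energy (low modes after Grimme, 1 M), above the separated molecules.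

Now the geometries stay fixed and the level varies. Across the levels, one set of structures, the saddle point and the minima on both sides as optimised at B3LYP-D3(BJ)/def2-SVP, gives a barrier in electronic energy above the separated molecules in the gas phase of 8.0 kcal/mol at B3LYP-D3(BJ)/def2-SVP, 12.1 kcal/mol at B3LYP/6-31G(d), 7.3 kcal/mol at B3LYP-D3(BJ)/6-31G(d), 14.5 kcal/mol at M06-2X/def2-TZVP and 12.3 kcal/mol at ωB97M-V/def2-TZVP. Measured against the level of the geometries, from B3LYP-D3(BJ)/def2-SVP to B3LYP/6-31G(d)//B3LYP-D3(BJ)/def2-SVP the barrier, counted from the separated molecules, rises by 4.1 kcal/mol; both barriers are in electronic energy in the gas phase. Next, from B3LYP-D3(BJ)/def2-SVP to B3LYP-D3(BJ)/6-31G(d)//B3LYP-D3(BJ)/def2-SVP the barrier, counted from the separated molecules, moves by 0.7 kcal/mol: the two values count as about the same; both barriers are in electronic energy in the gas phase. The remaining comparison is this one: from B3LYP-D3(BJ)/def2-SVP to M06-2X/def2-TZVP//B3LYP-D3(BJ)/def2-SVP the barrier, counted from the separated molecules, rises by 6.5 kcal/mol; both barriers are in electronic energy in the gas phase.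

Solvent comes at the end of the survey, and the barrier, counted from the separated molecules, rises by 3.5 kcal/mol on the way from the gas phase into the SMD (solvation model based on density) continuum model of acetonitrile, at B3LYP-D3(BJ)/def2-SVP, in electronic energy. Turning to the other solvent, the barrier, counted from the separated molecules, rises by 2.5 kcal/mol on the way from the gas phase into the SMD (solvation model based on density) continuum model of toluene, at B3LYP-D3(BJ)/def2-SVP, in electronic energy.

The path ends with a -52.3 kcal/mol reaction energy at B3LYP-D3(BJ)/def2-SVP in the gas phase, in electronic energy, between the minima at the two ends of the path. The same path has a -60.8 kcal/mol reaction energy at ωB97M-V/def2-TZVP//B3LYP-D3(BJ)/def2-SVP in the gas phase, in electronic energy, between the minima at the two ends of the path.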